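The groups next to the reacting atoms can be read from the drawing: `[N-:5]=[N+:7]=[O:4].COC(OC)/[CH:2]=[CH:8]\C>>COC(OC)[C@H:2]1[O:4][N:7]=[N:5][C@H:8]1C`. The step drawn here, read from left to right, is a 1,3-dipolar cycloaddition of nitrous oxide to an alkene. On the alkene, C2 carries a dimethoxymethyl group and C8 a methyl group, each of these carbons also bears one hydrogen, and the two groups stand cis across the double bond between C2 and C8. Nitrous oxide is a chain of three atoms, N5, N7 and O4, with N7 in the middle; it is drawn with a positive formal charge on N7 and a negative one on N5, and neither end carries a substituent. The product is a neutral ring of five atoms, in the order C2, O4, N7, N5, C8. Two bonds form: O4-C2 at the carbon with the dimethoxymethyl group, and N5-C8 at the carbon with the methyl group. C2-C8 drops to a single bond, and O4-N7 drops to a single bond. In the ring, N5 and N7 are drawn with a double bond between them, and C2 and C8 are drawn as stereocentres. The geometries come from B3LYP-D3(BJ)/def2-SVP and stay the same at both levels; electronic energies in the gas phase are used throughout; by reaction energy is meant the difference between the separate, relaxed molecules of the two sides. For this step the calculation gives a reaction energy of -11.2 kcal/mol at B3LYP-D3(BJ)/def2-SVP and of -15.5 kcal/mol at ωB97M-V/def2-TZVP, a shift of -4.3 kcal/mol. In this class, with 284 steps counted, the shift has its median at -4.8 kcal/mol; -6.0 kcal/mol to -3.9 kcal/mol holds eight of ten; this step is among those counted and lies inside that span. On a further step of the class, the reaction energy at ωB97M-V/def2-TZVP is estimated as the one at B3LYP-D3(BJ)/def2-SVP less 4.8 kcal/mol, usually to within 1.2 kcal/mol, as far as that span reaches from the median; it is the shift's spread that the margin measures: how near either level comes to the true value is another matter. On this step: -11.2 kcal/mol less 4.8 kcal/mol gives -16.0 kcal/mol, where ωB97M-V/def2-TZVP gives -15.5 kcal/mol, a gap of 0.5 kcal/mol, inside the margin; taken over unchanged, the value at B3LYP-D3(BJ)/def2-SVP would lie 4.3 kcal/mol from the one at ωB97M-V/def2-TZVP.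

How often such an estimate holds was counted on some computed cases of the class; for further cases it may hold less often.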